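Bonds to make and break in `O=[C:3]([CH:5]=[N+:9]=[N-:1])[CH2:7]c1ncco1>>[N:1]#[N:9].O=[C:3]=[CH:5][CH2:7]c1ncco1`: C7-C5 forms, C7-C3 breaks, C5-N9 breaks. That makes one bond made and two lost. Two further bonds change order: C3-C5 rises to a double bond, and N9-N1 goes from the double bond of the diazo group as drawn to a triple bond.

Now the reactant as drawn, atom by atom. C3 is the carbonyl carbon, bonded to the oxygen, to C5 and to C7. C5 carries one hydrogen and the diazo group, with a formal plus on N9 and a formal minus on the terminal N1. C7 is a methylene carbon between C3 and the oxazole ring. That ring is five-membered, with one oxygen and one nitrogen, and the ring carbon between those two carries the methylene group.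

Next, where each atom ends up. C7 leaves C3 and ends on C5, so the methylene group and its ring shift across by one carbon. N9 and N1 depart from C5 as `N#N`, a neutral molecule. In `O=[C:3]=[CH:5][CH2:7]c1ncco1`, C3 has double bonds to the oxygen and to C5, which is the ketene unit, and C5 bears its hydrogen and C7. Quick bookkeeping note: C7 keeps its two hydrogens and C5 its one, so no hydrogen moves here. The ring's own bonds stay as drawn on both sides, and it simply travels with C7. All five bond changes belong to the same step, which turns the diazo ketone into the ketene and a nitrogen molecule.

The structures leave one question open: how high is the saddle point of this step?

Each number in a solvent rests on single points at the gas-phase geometries, in electronic energy at B3LYP-D3(BJ)/def2-SVP, and is set against the gas phase; the barrier is counted from the minimum at the reactant end of the path; up to 0.5 kcal/mol counts as about the same. For this step the calculation finds a barrier of 45.8 kcal/mol in the gas phase. With the conductor-like model, acetonitrile lowers the barrier by 1.2 kcal/mol; toluene lowers it by 0.7 kcal/mol. With SMD, acetonitrile lowers the barrier by 0.5 kcal/mol; toluene raises it by 0.5 kcal/mol: both count as about the same as in the gas phase. Between the conductor-like model and SMD the barrier differs most for toluene: by 1.2 kcal/mol, SMD's being the higher. By charge is meant the IAO charge. The labelled atoms are C3, the carbonyl carbon; C5, the diazo carbon; C7, the methylene carbon; and N9 and N1, the two diazo nitrogens: C7-C5 forms, C7-C3 and C5-N9 break, C3-C5 rises to a double bond, and N9-N1 becomes a triple bond. The labelled atoms bear 0.34 e less charge, whatever its sign, at the transition state than at the reactant end of the path. Take 100 steps computed alike whose labelled atoms bear over 0.10 e less charge, signs aside, at the transition state: acetonitrile in the conductor-like model lowers the barrier in 31 of them, leaves it about the same in 36 and raises it in 33; this step is among the 31 with the lower barrier; in SMD acetonitrile leaves this step's barrier about the same. B3LYP-D3(BJ)/def2-SVP puts this step's gas-phase barrier too high: on the same geometries ωB97M-V/def2-TZVP gives 35.4 kcal/mol.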